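`C[C@@H]1[C@@H](C(F)(F)F)[C@:8]2(C)[N:5]=[N:1][C@H:2]1[N:9]=[N:6]2`

The reactant end of the path is a bicyclic molecule in which the two bridgehead atoms C8 and C2 are linked by three bridges of two atoms each. As drawn, the reaction is `C[C@@H]1[C@@H](C(F)(F)F)[C@:8]2(C)[N:5]=[N:1][C@H:2]1[N:9]=[N:6]2>>C[C@@H]1[C@@H](C(F)(F)F)[C:8](C)=[N:5][N:1]=[CH:2]1.[N:9]#[N:6]`. As drawn, from left to right, this step is a retro-Diels-Alder loss of dinitrogen from the bicyclic adduct of an azine and an alkene.

In the reactant, C8 is a quaternary carbon: it bears a methyl group and is bonded to N5, to N6 and to the ring carbon that carries the trifluoromethyl group. C2 bears a hydrogen and is bonded to N1, to N9 and to the ring carbon that carries a methyl group. Two of the bridges are made of nitrogen, N1-N5 and N6-N9, each drawn with a double bond between its two atoms. The third bridge is made of two saturated carbons, each with one hydrogen. Any two bridges close a six-membered ring with the two bridgeheads, and the bicycle holds three such rings.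

On the right of the arrow, N6 and N9 have left as dinitrogen. The remaining atoms form a single six-membered ring of C8, N5, N1, C2 and the two carbons of the third bridge. C8 keeps its methyl group and C2 keeps its hydrogen. Two bonds break, C8-N6 and N9-C2, and no new connection between atoms is made. C8-N5 rises to a double bond, C2-N1 rises to a double bond, and N1-N5 drops to a single bond. N6-N9, a double bond in the reactant, is the triple bond of dinitrogen in the product. Charges are IAO charges and bond orders are Wiberg bond orders in the IAO basis.

Three questions are open. Where on the path does the transition state lie? How high is it? Do C8-N6 and N9-C2 change together, or one after the other?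

What follows is electronic energy at B3LYP-D3(BJ)/def2-SVP in the gas phase wherever nothing else is named, with each barrier counted from the minimum at the reactant end of the path. The two distances to read along the path are C8-N6 and N9-C2, the links between the bridgeheads and the departing nitrogen bridge. At 5% of the stretch of the path in which the bonds change the electronic energy at B3LYP-D3(BJ)/def2-SVP in the gas phase is 2.8 kcal/mol above the minimum at the reactant end of the path, with C8-N6 at 1.59 Å (bond order 0.86), N9-C2 at 1.54 Å (0.90).

Next to look at is the top of the climb. The transition state lies at 30% of the stretch of the path in which the bonds change, and judged by how far the bond changes have come, the transition state is central. The climb to that saddle point comes out as a barrier of 9.8 kcal/mol in electronic energy above the minimum at the reactant end of the path at B3LYP-D3(BJ)/def2-SVP in the gas phase. Beside it stands a barrier of 13.0 kcal/mol in electronic energy above the minimum at the reactant end of the path at ωB97M-V/def2-TZVP//B3LYP-D3(BJ)/def2-SVP in the gas phase.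

The remaining question concerns the two breaking bonds. Along the path the bonds change in one stage, and along the path C8-N6 and N9-C2 change together. Bond by bond, C8-N6 reaches half of its change at 34% of the stretch of the path in which the bonds change, and N9-C2 reaches half of its change at 36% of that stretch. At the transition state, C8-N6 and N9-C2 are about equally far along.

The last place to look is on the other side of the saddle point, at the same two distances. At 75% of the stretch of the path in which the bonds change the electronic energy at B3LYP-D3(BJ)/def2-SVP in the gas phase is 9.6 kcal/mol below the minimum at the reactant end of the path, with C8-N6 at 2.27 Å (bond order 0.10), N9-C2 at 2.24 Å (0.12). The point at 75% of that stretch is not the path's end: its energy stands 25.1 kcal/mol above the minimum at the product end of the path. The calculation gives a reaction energy of -34.7 kcal/mol in electronic energy between the minima at the two ends of the path at B3LYP-D3(BJ)/def2-SVP in the gas phase.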